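In `Clc1cccc([S@@:5]([CH2:2][CH:3]=[CH2:9])=[O:6])c1>>Clc1cccc([S:5][O:6][CH2:9][CH:3]=[CH2:2])c1`, C9-O6 has to form and C2-S5 has to break. On the left, S5 carries O6, the chlorine-bearing aryl ring and C2. The allyl chain runs from S5 through C2 and C3 to C9, the terminal carbon of the double bond. On the right, the aryl ring is still bonded to S5 and O6 is still bonded to S5, while O6 now carries the chain through C9. C3-C2 rises to a double bond. C9-C3 drops to a single bond. S5-O6 drops to a single bond. At the transition state the reacting atoms form a ring of five atoms.

As drawn, from left to right, this step is a [2,3]-sigmatropic rearrangement of an allylic sulfoxide or selenoxide (the Mislow-Evans type).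

How high is the barrier of this step? From which point is it counted, and how far does the number move when the same geometries are taken to other levels?

Energies are given in electronic energy at ωB97M-V/def2-TZVP//B3LYP-D3(BJ)/def2-SVP in the gas phase, unless something else is named, and a barrier is counted from the reactant at its lowest located minimum. For this saddle point, the calculation yields a barrier in electronic energy above the reactant at its lowest located minimum at ωB97M-V/def2-TZVP//B3LYP-D3(BJ)/def2-SVP in the gas phase that comes to 23.6 kcal/mol.

The left side of the step holds one molecule, so the question of separated partners falls away. The minimum at the reactant end of the path is a starting point of its own, and the climb counted from there comes out as a barrier in electronic energy above the minimum at the reactant end of the path at ωB97M-V/def2-TZVP//B3LYP-D3(BJ)/def2-SVP in the gas phase that comes to 23.6 kcal/mol.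

The next question concerns the level. From here on the structures stay fixed, and only the energy evaluated on them changes. Side by side, the barrier in electronic energy above the reactant at its lowest located minimum in the gas phase, always with the saddle point and the minima on both sides as optimised at B3LYP-D3(BJ)/def2-SVP, comes to 11.4 kcal/mol at B3LYP-D3(BJ)/def2-SVP, 22.7 kcal/mol at M06-2X/def2-TZVP, 14.6 kcal/mol at PBE0-D3(BJ)/def2-SVP, 24.1 kcal/mol at ωB97X-D/def2-TZVP and 23.6 kcal/mol at ωB97M-V/def2-TZVP.

Each of these values can also be read as a shift against the level that supplied the geometries. Taking them in turn, set against B3LYP-D3(BJ)/def2-SVP, PBE0-D3(BJ)/def2-SVP//B3LYP-D3(BJ)/def2-SVP raises the barrier, counted from the reactant at its lowest located minimum, by 3.2 kcal/mol, both in electronic energy in the gas phase. The next comparison runs the same way: set against B3LYP-D3(BJ)/def2-SVP, M06-2X/def2-TZVP//B3LYP-D3(BJ)/def2-SVP raises the barrier, counted from the reactant at its lowest located minimum, by 11.3 kcal/mol, both in electronic energy in the gas phase. The third comparison completes the set: set against B3LYP-D3(BJ)/def2-SVP, ωB97X-D/def2-TZVP//B3LYP-D3(BJ)/def2-SVP raises the barrier, counted from the reactant at its lowest located minimum, by 12.7 kcal/mol, both in electronic energy in the gas phase.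

Where, then, does the step lead, once the allyl chain has moved from S5 to O6? The path ends with a reaction energy of -0.1 kcal/mol in electronic energy between the minima at the two ends of the path at ωB97M-V/def2-TZVP//B3LYP-D3(BJ)/def2-SVP in the gas phase. It also carries a reaction energy of -9.9 kcal/mol in electronic energy between the minima at the two ends of the path at B3LYP-D3(BJ)/def2-SVP in the gas phase. By experiment, the equilibrium between an allylic sulfoxide and its sulfenate usually lies on the side of the sulfoxide.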